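Take `CO[B:9](OC)[CH2:7]/[CH:1]=[CH:5]/c1cccc(C#N)c1>>CO[B:9](OC)[C@@H:5](c1cccc(C#N)c1)[CH:1]=[CH2:7]`: the bond B9-C5 has to be made and the bond B9-C7 has to be broken. Read off the drawing, the boron atom with its two methoxy groups starts on the methylene end C7 and ends on C5, the carbon that bears the cyanophenyl ring. The drawn double bond changes place as well: C7-C1 rises to a double bond and C1-C5 drops to a single bond. The step drawn here, read from left to right, is a 1,3-borotropic shift of an allylboron compound.

What has to be known about this step? Two things: how high the saddle point between these structures lies, and how far that number differs from level to level. The saddle point and the minima on both sides were optimised at B3LYP-D3(BJ)/def2-SVP, and every other level here is a single point on those geometries. Before any energy, the convention: unless something else is named, an energy here is an electronic energy at B3LYP-D3(BJ)/def2-SVP in the gas phase, and a barrier is counted from the reactant at its lowest located minimum. For the geometry's own level, the calculation gives a 40.1 kcal/mol barrier in electronic energy above the reactant at its lowest located minimum at B3LYP-D3(BJ)/def2-SVP in the gas phase. Between the two ends of the step stands a 5.5 kcal/mol reaction energy in electronic energy between the separate, relaxed molecules of the two sides at B3LYP-D3(BJ)/def2-SVP in the gas phase.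

Is that barrier tied to its level? Begin with B3LYP/6-31G(d): what does a single point there say? It comes to a 43.7 kcal/mol barrier in electronic energy above the reactant at its lowest located minimum at B3LYP/6-31G(d)//B3LYP-D3(BJ)/def2-SVP in the gas phase. The two ends stand at a 7.7 kcal/mol reaction energy in electronic energy between the separate, relaxed molecules of the two sides at B3LYP/6-31G(d)//B3LYP-D3(BJ)/def2-SVP in the gas phase. Against the geometry's own level, going from B3LYP-D3(BJ)/def2-SVP to B3LYP/6-31G(d)//B3LYP-D3(BJ)/def2-SVP, in electronic energy in the gas phase, raises the barrier, counted from the reactant at its lowest located minimum, by 3.7 kcal/mol.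

Now keep the basis set of the geometry's own level and change the functional: what does PBE0-D3(BJ)/def2-SVP report? The step has a 35.3 kcal/mol barrier in electronic energy above the reactant at its lowest located minimum at PBE0-D3(BJ)/def2-SVP//B3LYP-D3(BJ)/def2-SVP in the gas phase. For the two ends there is a 5.7 kcal/mol reaction energy in electronic energy between the separate, relaxed molecules of the two sides at PBE0-D3(BJ)/def2-SVP//B3LYP-D3(BJ)/def2-SVP in the gas phase. The comparison runs as follows: going from B3LYP-D3(BJ)/def2-SVP to PBE0-D3(BJ)/def2-SVP//B3LYP-D3(BJ)/def2-SVP, in electronic energy in the gas phase, lowers the barrier, counted from the reactant at its lowest located minimum, by 4.8 kcal/mol.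

The next level differs in functional and basis set alike, so what of M06-2X/def2-TZVP? Here the step shows a 36.8 kcal/mol barrier in electronic energy above the reactant at its lowest located minimum at M06-2X/def2-TZVP//B3LYP-D3(BJ)/def2-SVP in the gas phase. Its two ends come to a 4.8 kcal/mol reaction energy in electronic energy between the separate, relaxed molecules of the two sides at M06-2X/def2-TZVP//B3LYP-D3(BJ)/def2-SVP in the gas phase. Going from B3LYP-D3(BJ)/def2-SVP to M06-2X/def2-TZVP//B3LYP-D3(BJ)/def2-SVP, in electronic energy in the gas phase, lowers the barrier, counted from the reactant at its lowest located minimum, by 3.3 kcal/mol.

One level remains to be asked: how does the step look at ωB97X-D/6-311+G(d,p)? The saddle point stands at a 39.2 kcal/mol barrier in electronic energy above the reactant at its lowest located minimum at ωB97X-D/6-311+G(d,p)//B3LYP-D3(BJ)/def2-SVP in the gas phase. The two ends are separated by a 4.0 kcal/mol reaction energy in electronic energy between the separate, relaxed molecules of the two sides at ωB97X-D/6-311+G(d,p)//B3LYP-D3(BJ)/def2-SVP in the gas phase. Going from B3LYP-D3(BJ)/def2-SVP to ωB97X-D/6-311+G(d,p)//B3LYP-D3(BJ)/def2-SVP, in electronic energy in the gas phase, moves the barrier, counted from the reactant at its lowest located minimum, by 0.9 kcal/mol, which counts as about the same.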